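`C[Si](C)(C)C[N+:6]([C-:3](C)[CH:2]=[CH2:5])=[CH2:9]`

The two structures differ in one group, the group on N6: a (trimethylsilyl)methyl group in one member, a 4-methoxyphenyl group in the other. The (trimethylsilyl)methyl member reacts as drawn in `C[Si](C)(C)C[N+:6]([C-:3](C)[CH:2]=[CH2:5])=[CH2:9]>>C[Si](C)(C)C[N:6]1[C:3](C)=[CH:2][CH2:5][CH2:9]1`. The 4-methoxyphenyl member starts from `C=C[C-](C)[N+](=C)c1ccc(OC)cc1` and ends as `COc1ccc(N2CCC=C2C)cc1`.

Where does the change sit relative to the reacting atoms? One new bond forms, C9-C5. N6-C9 drops to a single bond, C3-C2 rises to a double bond and C2-C5 drops to a single bond. The product of each member holds a five-membered ring. N6 gains no new neighbour and loses none. It is bonded to C3 and to C9, and C9 is one end of the new bond. The varied group therefore stands on an atom next to one that gains a bond.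

What does the exchange on N6 do to the barrier of this ring closure? Unless the sentence names something else, read every energy as electronic energy at ωB97M-V/def2-TZVP on geometries from B3LYP-D3(BJ)/def2-SVP in the gas phase and every barrier as measured from the reactant at its lowest located minimum. Across the pair, from the (trimethylsilyl)methyl member to the 4-methoxyphenyl member the barrier in electronic energy above the reactant at its lowest located minimum at ωB97M-V/def2-TZVP//B3LYP-D3(BJ)/def2-SVP in the gas phase goes down by 1.5 kcal/mol, from 11.3 kcal/mol to 9.8 kcal/mol.

The next question concerns each saddle point. Bond orders are Wiberg bond orders in the IAO basis and charges are IAO charges, at B3LYP-D3(BJ)/def2-SVP. Where on the path does the saddle point stand in the two members? The transition state is early in both members.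

C9 stands next to the changed group, and the new bond runs from C9 to C5. The bond to ask about now is C9-C5. How far has it come at the saddle point, and what charges do its two carbons carry there? The two members are about the same in the share of its change in bond order that C9-C5 has made, the charge on C9 and the charge on C5, all at the transition state.

In each member the formal charges on N6 and C3 are gone in the product. Where does each reaction end, counted from its own reactant? The reaction energy in electronic energy between the reactant and the product, each at its lowest located minimum at ωB97M-V/def2-TZVP//B3LYP-D3(BJ)/def2-SVP in the gas phase for the (trimethylsilyl)methyl member, -43.5 kcal/mol, is higher than that for the 4-methoxyphenyl member, -45.5 kcal/mol.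

How far does the effect on the barrier hang on the level used for the energies? The barrier in electronic energy above the reactant at its lowest located minimum at B3LYP-D3(BJ)/def2-SVP in the gas phase for the (trimethylsilyl)methyl member, 12.9 kcal/mol, is higher than that for the 4-methoxyphenyl member, 11.3 kcal/mol.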